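`O=[C:2]=[CH:7]Br.C1COC(C[CH:8]=[O:1])O1`

Two bonds have to be made in this step, C7-C8 and C2-O1, and none breaks outright: C7-C2 drops to a single bond, and C8-O1 drops to a single bond. Where do these atoms sit? In `O=[C:2]=[CH:7]Br`, C2 carries a doubly bonded oxygen and is doubly bonded to C7, and C7 carries the bromine and a hydrogen. In `C1COC(C[CH:8]=[O:1])O1`, C8 is the aldehyde carbon, doubly bonded to O1, and a methylene links it to the acetal ring.

Now walk round the new connections: C7 joins C8, C8 keeps O1, O1 joins C2, and C2 keeps C7, so a ring closes. In the product `O=C1O[C@H](CC2OCCO2)[C@@H]1Br` you find a four-membered ring, with a bromine on one ring carbon and the side chain with the acetal on the next one. The acetal ring itself is a spectator: none of its bonds changes.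

What stays open? How high is the saddle point on the way there? What becomes of that figure when the structures stay and the method changes? And what does a solvent model do to it? You need a convention before any number means anything. Here, energies are given in electronic energy at ωB97M-V/def2-TZVP//B3LYP-D3(BJ)/def2-SVP in the gas phase, unless something else is named, and a barrier is counted from the separated molecules.

How high, then? The calculation finds a barrier in electronic energy above the separated molecules at ωB97M-V/def2-TZVP//B3LYP-D3(BJ)/def2-SVP in the gas phase that comes to 19.9 kcal/mol.

Now keep the structures and change the method. With the saddle point and the minima on both sides kept as optimised at B3LYP-D3(BJ)/def2-SVP, the barrier in electronic energy above the separated molecules in the gas phase comes to 15.3 kcal/mol at B3LYP-D3(BJ)/def2-SVP, 13.5 kcal/mol at B3LYP-D3(BJ)/6-31G(d), 18.2 kcal/mol at B3LYP-D3(BJ)/def2-TZVP, 19.7 kcal/mol at ωB97X-D/def2-SVP and 19.9 kcal/mol at ωB97M-V/def2-TZVP.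

Each of these can also be read against the level that produced the geometries. Take the first alternative. Set against B3LYP-D3(BJ)/def2-SVP, B3LYP-D3(BJ)/6-31G(d)//B3LYP-D3(BJ)/def2-SVP lowers the barrier, counted from the separated molecules, by 1.8 kcal/mol, both in electronic energy in the gas phase. And the second? Set against B3LYP-D3(BJ)/def2-SVP, B3LYP-D3(BJ)/def2-TZVP//B3LYP-D3(BJ)/def2-SVP raises the barrier, counted from the separated molecules, by 2.9 kcal/mol, both in electronic energy in the gas phase. And the third? Set against B3LYP-D3(BJ)/def2-SVP, ωB97X-D/def2-SVP//B3LYP-D3(BJ)/def2-SVP raises the barrier, counted from the separated molecules, by 4.4 kcal/mol, both in electronic energy in the gas phase.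

Last comes the medium. What does a continuum around the molecules do to the barrier? Going from the gas phase to a conductor-like polarizable continuum model of acetonitrile at B3LYP-D3(BJ)/def2-SVP, in electronic energy, moves the barrier, counted from the separated molecules, by 0.4 kcal/mol, which counts as about the same. And with the second model of that solvent? Going from the gas phase to the SMD (solvation model based on density) continuum model of acetonitrile at B3LYP-D3(BJ)/def2-SVP, in electronic energy, moves the barrier, counted from the separated molecules, by 0.5 kcal/mol, which counts as about the same. Now a different solvent. Going from the gas phase to a conductor-like polarizable continuum model of toluene at B3LYP-D3(BJ)/def2-SVP, in electronic energy, moves the barrier, counted from the separated molecules, by 0.2 kcal/mol, which counts as about the same. And once more with the second model? Going from the gas phase to the SMD (solvation model based on density) continuum model of toluene at B3LYP-D3(BJ)/def2-SVP, in electronic energy, moves the barrier, counted from the separated molecules, by 0.1 kcal/mol, which counts as about the same.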